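`O=[C:4](O)[CH2:6][C:3]#[CH:2]`
`C#[C:3][CH2:6][C:4](O)=[O:8]`

The reactant is `C#[C:3][CH2:6][C:4](=O)[OH:9]`. Its methylene carbon C6 carries the alkyne on one side, through C3, and the carboxyl group on the other, through C4. The terminal alkyne carbon is C2, which bears one hydrogen. The carboxyl group holds a hydroxyl oxygen, O9, and a carbonyl oxygen, O8. Each reacting atom stands at most two bonds from C6.

What can these groups do to one another? Three channels share this reactant.

Channel 1 is `C#[C:3][CH2:6][C:4](=O)[OH:9]>>O=[C:4]=[CH2:6].C#[C:3][OH:9]`. O9-C3 forms, while C6-C3 and C4-O9 break, and the molecule splits into `[CH2:6]=[C:4]=O` and `C#CO`. C6-C4 rises to a double bond.

Channel 2 is `O=[C:4](O)[CH2:6][C:3]#[CH:2]>>O=[C:4](O)[CH:2]=[C:3]=[CH2:6]`. C4-C2 forms and C6-C4 breaks. The carboxyl group stands on C2 in the product `[CH2:6]=[C:3]=[CH:2][C:4](=O)O`, where C6, C3 and C2 are joined by two double bonds.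

Channel 3 is `C#[C:3][CH2:6][C:4](O)=[O:8]>>C#[C:3][O:8][C:4](O)=[CH2:6]`. O8-C3 forms and C6-C3 breaks. In the product `C#[C:3][O:8][C:4](=[CH2:6])O` the alkyne stands on O8, C4-C6 rises to a double bond and C4-O8 drops to a single bond.

In all three the reacting atoms form a ring of four atoms at the transition state.

What heights would one expect from these structures? From the structures alone the forecaster expected that channel 2 would have the smallest barrier. It reasoned that the triple bond would supply the electrons for the shifting carbon and that the product would gain conjugation. The forecaster judged that the unusual product of channel 3 would put its barrier above that of channel 2. The forecaster expected that channel 1 would have the largest barrier of the three, with two bonds lost for one made and both fragments high in energy.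

What follows is electronic energy at B3LYP-D3/TZVP in the gas phase wherever nothing else is named, with each barrier counted from the reactant as the data set optimised it on its own. The energies are the RGD1 data set's own, at B3LYP-D3/TZVP; the set assigned each saddle point to its reaction with a trained classifier and reports no path followed from any of them at a DFT level; bond orders and charges are ours, at B3LYP-D3(BJ)/def2-SVP on the data set's geometries. The blind forecast that the barriers would rise in the order channel 2, channel 3 and channel 1 does not hold: in rising order of the barrier in electronic energy at B3LYP-D3/TZVP in the gas phase (above the reactant as the data set optimised it on its own): channel 2, 78.6 kcal/mol; channel 1, 89.3 kcal/mol; channel 3, 97.6 kcal/mol.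

Charges are IAO charges and bond orders are Wiberg bond orders in the IAO basis, at B3LYP-D3(BJ)/def2-SVP on the data set's geometries.

How far has each changing bond come at the saddle point? In channel 2, C4-C2 has made 26% of its change in bond order at the transition state of channel 2, and C6-C4 has made 72% of its change in bond order. C6-C4 is further along than C4-C2 at the transition state of channel 2. The transition state of channel 2 is central.

Channel 1 has three bonds that form or break. Of the two at O9, O9-C3 has made 65% of its change in bond order at the transition state of channel 1, and C4-O9 has made 66% of its change in bond order. For the carbon-carbon bond, C6-C3 has made 17% of its change in bond order. Side by side, O9-C3 is further along than C6-C3 at the transition state of channel 1, and at the transition state of channel 1, C6-C3 is less advanced than C4-O9. The transition state of channel 1 is central.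

Channel 3 has two bonds that form or break: O8-C3 has made 73% of its change in bond order at the transition state of channel 3, and C6-C3 has made 49% of its change in bond order. The transition state of channel 3 is late.

What do the barriers look like, two channels at a time? The barrier in electronic energy at B3LYP-D3/TZVP in the gas phase (above the reactant as the data set optimised it on its own) of channel 2 lies 10.7 kcal/mol below that of channel 1. The barrier in electronic energy at B3LYP-D3/TZVP in the gas phase (above the reactant as the data set optimised it on its own) of channel 3 lies 19.0 kcal/mol above that of channel 2. No winner is named among these channels: the data set holds further channels from this reactant that are not told here.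

Now the two sides of each channel. In rising order of the reaction energy in electronic energy at B3LYP-D3/TZVP in the gas phase (between the molecules of the two sides, each as the data set optimised it on its own): channel 2, -7.6 kcal/mol; channel 3, 45.1 kcal/mol; channel 1, 48.9 kcal/mol.

Does the reaction energy go along with the barrier here?

Among the three channels, in two of the three pairs that differ in both, the lower barrier in electronic energy at B3LYP-D3/TZVP in the gas phase goes with the lower reaction energy, in the other one with the higher: the two do not go one way together.

Now the charges at the saddle points. C6 belongs to a changing bond in every channel: in rising order of the charge on C6 at the transition state: channel 3, -0.43 e, and channel 2, -0.42 e, about the same; channel 1, -0.33 e. In the two channels that bond an oxygen to C3, that carbon carries 0.06 e on C3 at the transition state of channel 1, beside 0.08 e on C3 at the transition state of channel 3. The oxygen itself carries -0.47 e on O9 at the transition state of channel 1, beside -0.28 e on O8 at the transition state of channel 3. In channel 2, the two atoms of the new bond carry 0.61 e on C4 at the transition state of channel 2 and -0.34 e on C2. In channel 1, the carboxyl carbon shows 0.55 e on C4 at the transition state of channel 1.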